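What happens in `C[C:4](=[O:5])[C:1](C(F)(F)F)=[C:3]=[O:8].C[C:10]#[C:2]C>>C[c:4]1[o:5][c:10](C)[c:2](C)[c:3](=[O:8])[c:1]1C(F)(F)F`, and how close does a forecast from the structures alone come?

The forecaster reasoned that C3 should be the most electrophilic atom in view, held between O8 and the carbon C1 that carries the trifluoromethyl group. Before we follow that thought, let us read the drawing together. The step drawn here, read from left to right, is a [4+2] cycloaddition of an alpha-oxoketene with an alkyne to a 4H-pyran-4-one. Partner A is `C[C:4](=[O:5])[C:1](=[C:3]=[O:8])C(F)(F)F`, which bears C1, C3, C4, O5 and O8, and partner B is `C[C:10]#[C:2]C`, which bears C2 and C10. Read the labels with care: C1 carries the trifluoromethyl group and is joined to C3 and to C4, and C4 carries O5 and a methyl group. Two new bonds form, O5-C10 and C3-C2. The product carries a six-membered ring.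

Now back to the reasoning. The trifluoromethyl group should draw density out of partner A and should make it the inverse-demand partner. The two methyl groups should make partner B mildly electron rich, and C2 should attack C3 at the outset. The forecaster judged O5 a poor nucleophile and C10 not very electrophilic, so it expected O5-C10 to trail C3-C2 clearly. The forecaster pictured a C3-C2 distance already advanced and an O5-C10 distance still long. The forecaster reasoned that a very stable product and an eager first bond should put the transition state early on the path. Partner A should change its geometry only slightly at that point, and partner B should stay nearly linear. The forecaster also argued that alkynes should be sluggish partners, because the in-plane pi bond would have to be disrupted and the two alkyne carbons would have to begin bending. Partner A would also have to give up the linearity of its cumulene. The forecaster concluded that these costs should fix the barrier, and it guessed a figure on that account.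

Now we can open the calculation and take one question at a time. What kind of point is the top of the path? The calculation locates a saddle point with a single imaginary frequency of 313i cm-1, and the path runs in one stage.

How long are the two new bonds there? Begin with the carbon-carbon one, where the optimised structure has C3-C2 measuring 1.88 Å at the transition state. The forecast of 2.12 Å for C3-C2 came out 0.24 Å too long. Then comes the carbon-oxygen one, with O5-C10 measuring 2.38 Å. The forecast of 2.60 Å for O5-C10 came out 0.22 Å too long. In the finished ring the two bonds settle with C3-C2 measuring 1.48 Å at the product end of the path and O5-C10 measuring 1.37 Å.

Next we ask how far each bond has come. By bond order is meant the Wiberg bond order in the IAO basis, by charge the IAO charge, at B3LYP-D3(BJ)/def2-SVP. C3-C2 stands at 44% of its change in bond order at the transition state, and O5-C10 stands at 10% of its change in bond order. The two forming bonds have made 27% of their change in bond order on average. Inside partner A the optimised structure shows a bond order of 1.16 for C4-C1, a bond order of 1.35 for C1-C3 and a bond order of 1.67 for O5-C4. Inside partner B it shows a bond order of 2.31 for C10-C2. For the pair of new bonds the calculation also reports a synchronicity of 0.37 at the transition state. The blind forecast that the transition state would be early holds: this is an early transition state.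

Which orbitals face each other across the pair? Partner B offers the HOMO of partner B at -6.8 eV at B3LYP-D3(BJ)/def2-SVP, and partner A offers the LUMO of partner A at -2.3 eV at B3LYP-D3(BJ)/def2-SVP. The gap from the HOMO of partner B to the LUMO of partner A at B3LYP-D3(BJ)/def2-SVP, 4.5 eV, is smaller than the gap from the HOMO of partner A to the LUMO of partner B at B3LYP-D3(BJ)/def2-SVP, 9.1 eV. Charge moves as well: partner B has given up 0.32 e of charge at the transition state, and partner A has taken up 0.32 e of charge at the transition state.

That leaves the energies. Energies are given in electronic energy at ωB97M-V/def2-TZVP//B3LYP-D3(BJ)/def2-SVP in the gas phase, unless something else is named, and a barrier is counted from the complex of the two partners. Over the whole path the calculation arrives at a reaction energy in electronic energy between the minima at the two ends of the path at ωB97M-V/def2-TZVP//B3LYP-D3(BJ)/def2-SVP in the gas phase that comes to -50.1 kcal/mol.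

Last comes the height of the climb itself. The barrier in electronic energy above the complex of the two partners in the gas phase, always with the saddle point and the minima on both sides as optimised at B3LYP-D3(BJ)/def2-SVP, comes to 20.2 kcal/mol at B3LYP-D3(BJ)/def2-SVP, 21.3 kcal/mol at B3LYP-D3(BJ)/def2-TZVP, 24.1 kcal/mol at M06-2X/6-311+G(d,p), 19.2 kcal/mol at PBE0-D3(BJ)/def2-TZVP and 24.7 kcal/mol at ωB97M-V/def2-TZVP. The blind forecast of 22.0 kcal/mol for the barrier in electronic energy above the complex of the two partners at ωB97M-V/def2-TZVP//B3LYP-D3(BJ)/def2-SVP in the gas phase came out 2.7 kcal/mol too low.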